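`C1CC1C[S@@H+:8][SiH2-:7]`

Notes on the drawing: the sulfur S8 bears a cyclopropylmethyl group through its methylene carbon, and it also bears the named hydrogen H8 and the silicon Si7, which carries two unnamed hydrogens of its own. The step as drawn: `C1CC1C[S@@H+:8][SiH2-:7]>>C1CC1C[S:8][SiH3:7]`. As drawn, from left to right, this step is a shift of a hydrogen from sulfur to silicon in the Lewis adduct of a silylene with a single thiol molecule, the second half of the insertion into the S-H bond, computed in the gas phase. In the reactant, S8 has a formal positive charge and Si7 a formal negative one, and S8 has three bonded partners. The S8-H8 bond breaks and the Si7-H8 bond forms, one bond of each kind, both at H8. The product is a silyl cyclopropylmethyl sulfide, in which neither S8 nor Si7 has a formal charge. There S8 has two bonded partners, the methylene carbon and Si7, and Si7 has three hydrogens, the former H8 among them, plus S8. The level is B3LYP-D3(BJ)/def2-SVP throughout, and the kind of energy is electronic; the geometries are those optimised in the gas phase, and a solvent model enters by single-point energies on them; as its zero a barrier has the reactant at its lowest located minimum. For this step the calculation gives a barrier of 16.5 kcal/mol in the gas phase and of 18.8 kcal/mol in a conductor-like polarizable continuum model of toluene: a change of +2.3 kcal/mol. Among the steps counted for the class, 141 in all, the median of the shifts is +2.0 kcal/mol, and +1.5 kcal/mol to +2.4 kcal/mol is the span of eight in ten; this step belongs to those counted and lies within that span. When a further step of the class is taken up, add 2.0 kcal/mol to the value in the gas phase, and the result estimates that step's barrier in the conductor-like model of toluene, the margin being 0.5 kcal/mol, the span's greatest distance from the median; that margin is on the change of medium alone. With this step's own numbers the rule reads 16.5 kcal/mol plus 2.0 kcal/mol, or 18.5 kcal/mol; in the conductor-like model of toluene the calculation finds 18.8 kcal/mol, and that leaves 0.3 kcal/mol, inside the margin; the barrier in the gas phase, left as it is, lies 2.3 kcal/mol from the value computed in the conductor-like model of toluene.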